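Notes to self on this step. Seeing `C1C[C@@](O)(C#Cc2ccccc2)[C@H](CC1)[N:3](CCC[CH2:8][Br:5])CC1CCCCC1>>[C@]1(O)([C@@H]([N+:3]2(CCC[CH2:8]2)CC2CCCCC2)CCCC1)C#Cc1ccccc1.[Br-:5]`, the forecaster reasoned that charge would separate as the neutral reactant gave the charged products.

The drawing shows a displacement of bromide by an amine of the same chain, which closes a ring.

Two bonds are in play: N3-C8 forms and C8-Br5 breaks. C8 is the methylene end of the chain and carries Br5, while N3 carries the cyclohexylmethyl group.

The forecaster argued that the gas phase offers nothing to stabilise the developing charges. It reasoned that this would make the transition state late and push the barrier up. Bromide should be a good leaving group and C8 should be open to attack, which would pull the other way. The four-carbon tether was thought to suit closure of a five-membered ring, and the forecaster expected only a small bend from collinearity in the approach of nitrogen. The forecaster assumed that making the quaternary nitrogen would cost something, while its alkyl groups should help carry the positive charge. The forecaster pictured a weak contact between the hydroxyl group and nitrogen in the reactant. That contact should weaken at the transition state, which would add slightly to the barrier. The forecaster concluded with one figure for the barrier.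

The forecaster expected a late transition state to stretch C8-Br5 well past its normal length. N3-C8 should be fairly advanced there but should remain longer than a finished bond. Ring geometry should keep it from getting shorter.

The energies and structures were computed with OrbMol v2 (a neural network potential).

For the energies, gas-phase electronic energy is meant, measured from the minimum on the reactant side.

Now the climb. The step has a 28.5 kcal/mol barrier. The blind guess of 23.0 kcal/mol for the barrier lies 5.5 kcal/mol under the calculated value. Next comes a reaction energy of 9.3 kcal/mol between the minima at either end, where the products lie together as an ion pair. One initial conformer lies behind the barrier.

On to the bonding, where the Wiberg bond orders stem from GFN2-xTB. The two changing bonds carry a bond order of 0.35 for N3-C8 at the saddle point and a bond order of 0.52 for C8-Br5.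

Distances now. The optimised structures give C8-Br5 of length 1.96 Å at the path's reactant end and a C8-Br5 distance of 2.54 Å in the transition structure. The guess of 2.58 Å for C8-Br5 is 0.04 Å longer than the calculated value.

That leaves the new ring bond, with an N3-C8 distance of 1.52 Å at the path's end and an N3-C8 distance of 2.03 Å at the transition state. The forecast of 2.02 Å for N3-C8 is 0.01 Å shorter than the calculated value. The potential mimics ωB97M-V with def2-TZVPD. The reaction energy is uphill only because nothing solvates the ions in the gas phase: in a polar solvent such a ring closure runs downhill, to the ammonium salt.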